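`O=C1CC[N+:2](=[CH2:7])[N-:4]1.COB(OC)[CH:9]=[CH2:5]`

The bonds at issue include C7-C9, N4-C5, C7-N2 and C9-C5 in the reaction as drawn: `O=C1CC[N+:2](=[CH2:7])[N-:4]1.COB(OC)[CH:9]=[CH2:5]>>COB(OC)[C@H:9]1[CH2:7][N:2]2CCC(=O)[N:4]2[CH2:5]1`. The step drawn here, read from left to right, is a 1,3-dipolar cycloaddition of an azomethine imine to an alkene. On the left stand two molecules. One is a five-membered ring of a carbonyl carbon, two methylene carbons, N2 and N4. N2 bears a formal positive charge and a double bond to the methylene carbon C7 outside the ring. N4 bears a formal negative charge and is bonded to N2 and to the carbonyl carbon. The other is an alkene with a dimethoxyboryl group on C9 and two hydrogens on its terminal carbon C5. On the right stands one molecule, two five-membered rings that share the nitrogen-nitrogen bond. C7-C9 and N4-C5 are the new bonds. C7-N2 drops to a single bond, and C9-C5 drops to a single bond. In the new ring, C7 is a methylene carbon between N2 and C9, and C5 is a methylene carbon between N4 and C9. C9 carries the dimethoxyboryl group and one hydrogen, and it is drawn as a stereocentre. Neither N2 nor N4 carries a formal charge on this side. One set of geometries, optimised at B3LYP-D3(BJ)/def2-SVP, serves both levels; each reaction energy is taken between the separate, relaxed molecules of the two sides; the comparison is of electronic energies in the gas phase. The reaction energy of this step is -41.0 kcal/mol at M06-2X/def2-TZVP, -43.8 kcal/mol at ωB97M-V/def2-TZVP; that is a shift of -2.8 kcal/mol. In this class, with 238 steps counted, the same change of level shifts the reaction energy by -2.9 kcal/mol in the median, by -3.4 kcal/mol to -2.3 kcal/mol in eight of ten; this step, one of those counted, lies inside that span. Given a further step of the class, take 2.9 kcal/mol off the value at M06-2X/def2-TZVP, and the result estimates its reaction energy at ωB97M-V/def2-TZVP, give or take 0.6 kcal/mol (how far the span above reaches from its median); that margin is on the change of level alone. For this step the rule yields -41.0 kcal/mol less 2.9 kcal/mol, that is -43.9 kcal/mol; at ωB97M-V/def2-TZVP the calculation gives -43.8 kcal/mol, 0.1 kcal/mol away, inside the margin.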